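`C/[CH:6]=[CH:5]/[CH2:7][B-:9](F)(F)[N+:8](C(F)F)=[CH2:4]>>C[C@@H:6]([CH2:4][N:8](C(F)F)[B:9](F)F)[CH:5]=[CH2:7]`

`CC(C)[N+:8](=[CH2:4])[B-:9](F)(F)[CH2:7]/[CH:5]=[CH:6]/C>>CC(C)[N:8]([CH2:4][C@H:6](C)[CH:5]=[CH2:7])[B:9](F)F`

Taken from left to right as drawn, each of the two reactions is a transfer of the allyl group from boron to the imine carbon within the adduct of an allylborane with an imine, over a ring of six, giving an aminoborane.

The single change between the two structures is the group on N8: the difluoromethyl member has a difluoromethyl group there, the isopropyl member an isopropyl group. On the left-hand side of each reaction stands one molecule with two formal charges. N8 is positive and joined by a double bond to the methylene carbon C4; B9 is negative and bears two fluorines and the chain that starts at C7 and runs through C5 to C6, with a double bond between C5 and C6 and a methyl group on C6. On the right-hand side stands one neutral aminoborane, in which C6 carries C4, the methyl group and a vinyl group made of C5 and C7. The right-hand side has a new bond, C6-C4, and C7-B9 is gone. C5-C7 rises to a double bond. C6-C5 drops to a single bond, and N8-C4 drops to a single bond. The formal charges on N8 and B9 are gone. On each side the changed group stands directly on N8, an atom whose bond to C4 changes. The new bond C6-C4 and the lost bond C7-B9 each begin one atom beyond N8, at C4 and at B9.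

For both members the reaction energy is taken between the reactant and the product, each at its lowest located minimum, right-hand side less left-hand side; the four numbers rest on the structures optimised at B3LYP-D3(BJ)/def2-SVP, on which the harmonic frequencies are computed at the same level; the reaction energies compared come from the single level B3LYP-D3(BJ)/def2-SVP, for the gas phase; lower means more negative or less positive, and a lower member is named only where the two differ by more than 1.0 kcal/mol; free energy is meant at 298.15 K, with each molecule as an ideal gas at 1 atm.

The difluoromethyl member has a reaction energy of -32.3 kcal/mol in electronic energy, the isopropyl member one of -22.3 kcal/mol: a difference of 10.0 kcal/mol, and the difluoromethyl member lies lower.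

In free energy the difluoromethyl member shows a reaction energy of -29.6 kcal/mol, the isopropyl member one of -20.4 kcal/mol; the difference comes to 9.2 kcal/mol, and the lower value belongs to the difluoromethyl member.

On paper, the isopropyl member's reaction forwards and the difluoromethyl member's backwards add up to an exchange, whose energy is the isopropyl member's reaction energy less the difluoromethyl member's.

The step from electronic energy to free energy changes the reaction energy of the difluoromethyl member by +2.7 kcal/mol and that of the isopropyl member by +1.9 kcal/mol; the difference reads +10.0 kcal/mol in electronic energy and +9.2 kcal/mol in free energy and so changes by 0.8 kcal/mol.

In this class, where 182 pairs of 134 reactions are counted, signs aside, the median is 1.7 kcal/mol for a reaction energy's shift and 0.5 kcal/mol for a difference's change, and 0.9 kcal/mol bounds the change in eight pairs out of ten; ranking is possible in electronic energy for 102 pairs: in free energy the ranking comes out the same in 87, opposite in none, too close to call in 15; this pair is one of the pairs counted for the class.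

If a pair is a new one of this class, take the difference as it stands in electronic energy and use that value in free energy: eight pairs out of ten stay within 0.9 kcal/mol; of the 102 ranked pairs the ranking survives in 87; one reaction energy alone shifts by 1.7 kcal/mol in the median, at least double the 0.5 kcal/mol of a difference; what is measured is the change of the kind of energy, not the error of the harmonic treatment.

Carried over unchanged, this pair's difference would be off by 0.8 kcal/mol, within the 0.9 kcal/mol allowed; the difluoromethyl member stays the lower member, in electronic energy and in free energy.

How often such an estimate holds was counted on some computed cases of the class; for further cases it may hold less often.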